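Start with what sits on the reacting atoms in `C/[N+:9]([CH2-:5])=[CH:1]/[C:2](C)=O.COCC[C:8]#[CH:7]>>COCC[C:8]1=[CH:7][C@H:1]([C:2](C)=O)[N:9](C)[CH2:5]1`. C1 carries an acetyl group and is double-bonded to N9, which also holds a methyl group and the methylene end C5. N9 bears the formal positive charge and C5 the formal negative one. C7 is the bare terminal carbon of the alkyne, and C8 carries a two-carbon chain ending in a methoxy group.

The step drawn here, read from left to right, is a 1,3-dipolar cycloaddition of an azomethine ylide to an alkyne. Two bonds form, C1-C7 and C5-C8. The product `COCCC1=C[C@H](C(C)=O)N(C)C1` is a five-membered ring holding the nitrogen and one carbon-carbon double bond.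

From the structures one would expect the acetyl group on C1 to spread the negative charge of the ylide. The forecaster thought the ether chain would barely disturb the triple bond. The forecaster expected only moderate orbital matching between an acyl-stabilised ylide and an unactivated alkyne. That should keep the barrier above that of a parent ylide with an activated partner and below those of neutral, non-polarised pairs. On the reaction energy, the forecaster reasoned that two new carbon-carbon sigma bonds would outweigh the lost alkyne pi bond and the weak bonding of the ylide. Losing the conjugation into the acetyl group should cost a little of that gain.

How high is the climb? Unless something else is named, an energy here is an electronic energy at ωB97M-V/def2-TZVP on geometries from B3LYP-D3(BJ)/def2-SVP in the gas phase and a barrier is counted from the separated molecules. The calculation places the saddle point at a barrier of 8.5 kcal/mol at ωB97M-V/def2-TZVP//B3LYP-D3(BJ)/def2-SVP in the gas phase, in electronic energy, above the separated molecules. The blind forecast of 14.0 kcal/mol for the barrier in electronic energy above the separated molecules at ωB97M-V/def2-TZVP//B3LYP-D3(BJ)/def2-SVP in the gas phase was 5.5 kcal/mol too high.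

That is the bare electronic figure for one saddle point, and a chemist planning a reaction will meet others. With zero-point energy included, the saddle point stands at a barrier of 9.6 kcal/mol at ωB97M-V/def2-TZVP//B3LYP-D3(BJ)/def2-SVP in the gas phase, in electronic energy with zero-point energy, above the separated molecules. Enthalpy gives a barrier of 9.1 kcal/mol at ωB97M-V/def2-TZVP//B3LYP-D3(BJ)/def2-SVP in the gas phase, in enthalpy, above the separated molecules.

The free energy of activation is the difference in Gibbs free energy between the saddle point and the starting molecules, the quantity that sets the rate at a given temperature.

With every vibration treated as harmonic, the step shows a barrier of 22.6 kcal/mol at ωB97M-V/def2-TZVP//B3LYP-D3(BJ)/def2-SVP in the gas phase, in free energy (harmonic, 1 atm), above the separated molecules. The barrier, counted from the separated molecules, rises by 14.1 kcal/mol when free energy (harmonic, 1 atm) takes the place of electronic energy at B3LYP-D3(BJ)/def2-SVP in the gas phase. Handling the low modes after Grimme gives a barrier of 23.4 kcal/mol at ωB97M-V/def2-TZVP//B3LYP-D3(BJ)/def2-SVP in the gas phase, in free energy (low modes after Grimme, 1 atm), above the separated molecules. The other standard state brings a barrier of 20.7 kcal/mol at ωB97M-V/def2-TZVP//B3LYP-D3(BJ)/def2-SVP in the gas phase, in free energy (harmonic, 1 M), above the separated molecules. With the Grimme treatment, that standard state gives a barrier of 21.6 kcal/mol at ωB97M-V/def2-TZVP//B3LYP-D3(BJ)/def2-SVP in the gas phase, in free energy (low modes after Grimme, 1 M), above the separated molecules.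

The path ends with a reaction energy of -62.4 kcal/mol at ωB97M-V/def2-TZVP//B3LYP-D3(BJ)/def2-SVP in the gas phase, in electronic energy, between the minima at the two ends of the path. Its two ends also show a reaction energy of -58.9 kcal/mol at B3LYP-D3(BJ)/def2-SVP in the gas phase, in electronic energy, between the minima at the two ends of the path. The separate molecules show a reaction energy of -69.7 kcal/mol at ωB97M-V/def2-TZVP//B3LYP-D3(BJ)/def2-SVP in the gas phase, in electronic energy, between the separate, relaxed molecules of the two sides. The blind forecast of -56.0 kcal/mol for the reaction energy in electronic energy between the separate, relaxed molecules of the two sides at ωB97M-V/def2-TZVP//B3LYP-D3(BJ)/def2-SVP in the gas phase was 13.7 kcal/mol too high.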